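I start with what the forecaster could see. It had the two structures, the list of bonds that change, the level and the medium. It had no number from the calculation, neither an energy nor a length. I take the same seat and read the drawing.

The step as drawn is `C[C:8](C)=[S+:4][O-:1].CO/[CH:3]=[CH:9]/C=O>>CO[C@H:3]1[O:1][S:4][C:8](C)(C)[C@@H:9]1C=O`. The step drawn here, read from left to right, is a 1,3-dipolar cycloaddition of a sulfine (a thiocarbonyl oxide) to an alkene. Partner A is `C[C:8](C)=[S+:4][O-:1]`, which bears O1, S4 and C8, and partner B is `CO/[CH:3]=[CH:9]/C=O`, which bears C3 and C9.

I read the atoms off one by one. In partner A, C8 carries two methyl groups and is double-bonded to S4, and S4 carries O1. In partner B, C3 carries the methoxy group and C9 carries the formyl group. C3 and C9 share the double bond. Two bonds form: C8-C9 and O1-C3. C8-S4 drops to a single bond, and so does C9-C3. The product ring has five atoms: O1, S4, C8, C9 and C3.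

That much is drawing. Now the forecast. The forecaster reasoned that the methoxy group would donate into C3. It reasoned that the formyl group would withdraw at the other end of the alkene. It inferred that C3 should be the electron-poor carbon and that C9 should be the electron-rich one. It pictured O1 as the nucleophilic end of the sulfine and C8 as the electrophilic end. The forecaster concluded that O1 should meet C3 and that C9 should meet C8. It judged this pairing to be well matched. From that match it guessed a figure for the barrier above the complex of the two partners. It expected C8-C9 to be the longer of the two forming distances because of the two methyl groups on C8 and the formyl group on C9. It judged that the transition state would be central.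

Now I open the calculation. Is there a true saddle point? The optimised structure has a single imaginary frequency of 419i cm-1. The path runs in one stage.

I commit to the carbon side next. The calculation places C8-C9 at 2.24 Å at the transition state. The forecast of 2.38 Å for C8-C9 is 0.14 Å longer than the calculated value and counts as a hit.

Over to the oxygen side. Here I read O1-C3 at 2.02 Å. The forecast of 2.02 Å for O1-C3 is exactly the calculated value and counts as a hit.

Then the mode itself. Of the stretching of the two forming bonds in the imaginary mode, C8-C9 makes up 57%.

Now I leave the lengths. By bond order is meant the Wiberg bond order in the IAO basis, by charge the IAO charge, at B3LYP-D3(BJ)/def2-SVP. How far have the new bonds come? At the saddle point I find a C8-C9 bond order of 0.36 at the transition state and an O1-C3 bond order of 0.37. The old framework stands at a C8-S4 bond order of 1.24, a C9-C3 bond order of 1.30 and an S4-O1 bond order of 1.06. The two forming bonds have made 38% of their change in bond order on average. At the transition state, O1-C3 and C8-C9 are about equally far along. The same structure has a synchronicity of 0.99 at the transition state. The blind forecast that the transition state would be central does not hold: the saddle point is early.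

Which partner feeds which? Partner A has the HOMO of partner A at -6.4 eV at B3LYP-D3(BJ)/def2-SVP. Its empty orbital is the LUMO of partner A at -1.8 eV at B3LYP-D3(BJ)/def2-SVP. Partner B has the HOMO of partner B at -6.7 eV at B3LYP-D3(BJ)/def2-SVP. Its empty orbital is the LUMO of partner B at -1.3 eV at B3LYP-D3(BJ)/def2-SVP. The gap from the HOMO of partner A to the LUMO of partner B at B3LYP-D3(BJ)/def2-SVP, 5.1 eV, and the gap from the HOMO of partner B to the LUMO of partner A at B3LYP-D3(BJ)/def2-SVP, 4.9 eV, are about the same. I check the flow of charge. Partner A has taken up 0.06 e of charge at the transition state, and partner B has given up 0.06 e of charge at the transition state.

Now the energies. What follows is electronic energy at ωB97M-V/def2-TZVP on geometries from B3LYP-D3(BJ)/def2-SVP in the gas phase wherever nothing else is named, with each barrier counted from the complex of the two partners.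

I take the cost of reshaping the partners next. The electronic distortion energy of partner A at B3LYP-D3(BJ)/def2-SVP in the gas phase, 20.4 kcal/mol, is larger than that of partner B, 12.8 kcal/mol. Set against it is an electronic interaction energy of -26.1 kcal/mol between the two distorted partners at the transition state at B3LYP-D3(BJ)/def2-SVP in the gas phase.

I look at the end of the path before its top. The step as a whole carries a reaction energy of -18.9 kcal/mol in electronic energy between the minima at the two ends of the path at ωB97M-V/def2-TZVP//B3LYP-D3(BJ)/def2-SVP in the gas phase.

A look from the other starting point gives a 7.2 kcal/mol barrier in electronic energy above the separated molecules at B3LYP-D3(BJ)/def2-SVP in the gas phase.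

Last, the climb itself. The step costs a 25.7 kcal/mol barrier in electronic energy above the complex of the two partners at ωB97M-V/def2-TZVP//B3LYP-D3(BJ)/def2-SVP in the gas phase. The blind forecast of 17.0 kcal/mol for the barrier in electronic energy above the complex of the two partners at ωB97M-V/def2-TZVP//B3LYP-D3(BJ)/def2-SVP in the gas phase lies 8.7 kcal/mol under the calculated value.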